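Which bonds have to be made and broken between the labelled atoms in `C[N:3]1[C:4](=[O:7])[C:5](=O)[CH:2]=[C:6]1C1CCC1>>C/[N:3]=[C:6](\C1CCC1)[CH:2]=[C:5]=O.[C-:4]#[O+:7]`?

The step drawn here, read from left to right, is a loss of carbon monoxide from a pyrrole-2,3-dione to an imidoylketene.

What is the reactant, atom by atom? It is a five-membered ring of N3, C4, C5, C2 and C6, with N3 as its one nitrogen. C4 and C5 are neighbouring carbonyl carbons: C4 carries O7, and C5 carries an oxygen that bears no label. C2 bears one hydrogen and is joined to C6 by a double bond. C6 closes the ring back to N3.

Which bonds break? N3-C4 breaks, and C4-C5 breaks. These are the two ring bonds on either side of C4, so the ring opens and C4 leaves with O7 as a separate molecule, carbon monoxide. No new bond forms between atoms that stand apart in the reactant.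

What becomes of the bonds that stay? N3-C6 rises to a double bond. C2-C6 drops to a single bond. C5-C2 rises to a double bond, and C5 keeps its double bond to its oxygen, so C5 ends with two double bonds, one on each side. In the small product, C4-O7 rises to a triple bond, drawn with a formal negative charge on C4 and a formal positive charge on O7.

What do the reacting atoms bear? N3 carries a methyl group, and the group stays on N3 in the open-chain product. C6 carries a cyclobutyl group, which also stays where it is. C2 keeps its one hydrogen. C4 carries no group beyond O7.

What does the open chain look like, read from end to end? The methyl group stands on N3, N3 is doubly bonded to C6, C6 holds the cyclobutyl group and a single bond to C2, C2 is doubly bonded to C5, and C5 is doubly bonded to its oxygen. One molecule stands on the left of the arrow, and two stand on the right.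

At B3LYP-D3(BJ)/def2-SVP in the gas phase: electronic energies, counted from the minimum at the reactant end of the path; a bond's progress is the share made of its change in Wiberg bond order between the path's two ends.

This step's barrier is 47.2 kcal/mol and its reaction energy +40.3 kcal/mol.

The saddle point in numbers: N3-C4 2.08 Å (bond order 0.33) and C4-C5 2.36 Å (bond order 0.20).

At the saddle point the two breaking bonds have come 75% of their way on the mean; its class, 49 steps computed alike, has a median of 75%, with eight of ten from 71% to 78%: this step lies inside that span.

Of these steps the half with a reaction energy of +39.7 kcal/mol or under has its saddle points at a median of 73%, the other half at 75%: in this class the bonds have come less far at the saddle points of the less uphill steps; this step is of the more uphill half.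

Over 87 classes computed alike the classes' saddle points lie at a median of 27% in the most downhill third of the classes, by their median reaction energies (-107.9 kcal/mol to -31.5 kcal/mol), of 39% in the middle third and of 51% in the third at the uphill end (-9.5 kcal/mol to +39.7 kcal/mol); this step's class, at +39.7 kcal/mol, stands in the last third; for related steps textbooks know this direction, the more downhill the earlier the saddle point, as the Hammond postulate. On the same geometries the more reliable ωB97M-V/def2-TZVP gives this step a reaction energy of +32.2 kcal/mol. At ωB97M-V/def2-TZVP the median reaction energy for this step's class would be about +31 kcal/mol in place of +39.7 kcal/mol.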